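What can be read off the drawing alone? The reactant `Cc1[cH:9][c:4](C)[cH:8][nH:3]1` is a five-membered ring with one nitrogen, N3, which carries a hydrogen. C9 carries the hydrogen H9 and sits between two ring carbons that each hold a methyl group; one of these is C4. On the other side of C4 lies C8, a ring carbon with one hydrogen, and C8 is joined to N3. In the product `CC1=[C-:9][C@H:4](C)[CH+:8][NH:3]1` the former H9 stands on C4, beside the methyl group, so C4 has four single bonds. C9 is drawn with a negative charge and C8 with a positive one. The bond C9-H9 breaks, and the bond C4-H9 forms. C9, C4 and H9 make up the ring of three atoms through which the hydrogen passes.

What would one expect from that? The forecaster reasoned that the product gives up the stabilisation of the reactant's ring, so the step should cost energy. It inferred that the transition state should therefore look like the product and come late. The forecaster pictured the hydrogen bridging the edge from C9 to C4 with a single shared pair, and it expected such a shift to demand an unusually high barrier. The forecaster argued that the hydrogen never leaves that edge, so the old bond and the new bond should change in the same motion. It expected one transition state, with no intermediate and no second phase.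

What has to be fixed ahead of any number? The conventions come next: barriers are counted from the minimum at the reactant end of the path; unless something else is named they are given in electronic energy, in the gas phase, at B3LYP-D3(BJ)/def2-SVP. On the language for the bonds, the bond orders are of Wiberg's kind, in the IAO basis and the charges are IAO charges.

Where does H9 stand once it is over the edge of the ring? The distances from H9 to its two carbons are the thing to look at: at 51% of the stretch of the path in which the bonds change the energy at B3LYP-D3(BJ)/def2-SVP is 84.3 kcal/mol, with C4-H9 at 1.24 Å (bond order 0.50), C9-H9 at 1.38 Å (0.37).

Where along this stretch is the top? On the position, the blind forecast that the transition state would be late holds: this is a late transition state. How high is that top? At the level of the geometry the calculation gives an 85.0 kcal/mol barrier in electronic energy above the minimum at the reactant end of the path at B3LYP-D3(BJ)/def2-SVP in the gas phase, and beside it an 82.6 kcal/mol barrier in electronic energy above the minimum at the reactant end of the path at ωB97M-V/def2-TZVP//B3LYP-D3(BJ)/def2-SVP in the gas phase. As for the height, the blind forecast of 66.0 kcal/mol for the barrier in electronic energy above the minimum at the reactant end of the path at B3LYP-D3(BJ)/def2-SVP in the gas phase came out 19.0 kcal/mol too low.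

Is there a second episode hidden in the path? On the shape, the blind forecast that the path would run in one stage holds: along the path the bonds change in one stage. Does one of the two bonds to H9 run in front of the other? On the sequence, the forecast that the two bonds would change together along the path is left without a verdict here.

What remains to be known is where the atoms rest at the product end, and what the energy is there. The place to look is again H9 and its two carbons: at 100% of the stretch of the path in which the bonds change the energy at B3LYP-D3(BJ)/def2-SVP is 82.7 kcal/mol, with C4-H9 at 1.13 Å (bond order 0.81), C9-H9 at 1.91 Å (0.06).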